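`CN(C)C(=O)[CH:7]=[N+:3]=[N-:8].COC(=O)C[C:4]#[CH:2]`

Start with what hangs on the atoms that will react. In the diazo compound, C7 carries one hydrogen and a dimethylamide group, attached through the carbonyl carbon of the amide. C7 is double-bonded to N3, the central nitrogen with the formal plus charge, and N3 is bonded to N8, the end nitrogen with the formal minus charge. In the alkyne, C2 is the open end of the triple bond and holds one hydrogen. C4, the other alkyne carbon, holds a methylene group, and that methylene leads on to a methyl ester. The ester group sits one carbon away from C4, while the carbonyl of the amide sits directly on C7.

Written out, the reaction is `CN(C)C(=O)[CH:7]=[N+:3]=[N-:8].COC(=O)C[C:4]#[CH:2]>>COC(=O)C[C:4]1=[CH:2][N:8]=[N:3][C@@H:7]1C(=O)N(C)C`.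

The step drawn here, read from left to right, is a 1,3-dipolar cycloaddition of a diazo compound to an alkyne.

Two bonds form, C7-C4 and N8-C2. The product as drawn holds a five-membered ring. C7-N3 drops to a single bond, and the triple bond C4-C2 is drawn as a double bond in the ring. C7 keeps its hydrogen and its dimethylamide group, C2 keeps its hydrogen, and C4 keeps the arm with the ester.

For the energies, unless something else is named, barriers are counted from the complex of the two partners and given in electronic energy, in the gas phase, at B3LYP-D3(BJ)/def2-SVP. For the bonds, the bond orders are of Wiberg's kind, in the IAO basis and the charges are IAO charges.

How high is the barrier to this ring closure? The calculation finds a barrier that comes to 20.3 kcal/mol above the complex of the two partners, in electronic energy at B3LYP-D3(BJ)/def2-SVP in the gas phase; right beside it stands a barrier that comes to 22.8 kcal/mol above the complex of the two partners, in electronic energy at ωB97M-V/def2-TZVP//B3LYP-D3(BJ)/def2-SVP in the gas phase.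

Where does the transition state lie? 33% of the stretch of the path in which the bonds change lies before the transition state. The two forming bonds have made 28% of their change in bond order at the transition state, on average: by that measure (under 40% early, over 60% late) it is early; where it lies on the way, in per cent of the stretch, is another measure. The path has a single stage. At the transition state the reacting atoms form a ring of five atoms, and the non-reacting carbonyl group on C7 is s-trans, with its oxygen on the side of its bond to C7 away from the double bond C7-N3.

Look now at C7 against C4 and at N8 against C2: once 50% of the stretch of the path in which the bonds change lies behind, the electronic energy at B3LYP-D3(BJ)/def2-SVP in the gas phase has come to 15.2 kcal/mol above the complex of the two partners; C7-C4 measures 2.06 Å (bond order 0.54), N8-C2 measures 2.07 Å (0.53). In the drawing of the product, N3 sits between C7 and N8 in the ring. The same atoms again, C7 with C4 and N8 with C2: once 99% of that stretch lies behind, the energy has come to -37.6 kcal/mol; C7-C4 measures 1.55 Å (bond order 0.98), N8-C2 measures 1.53 Å (1.04).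

From the point at 99% of that stretch the energy has 6.5 kcal/mol yet to fall to the minimum at the product end of the path. Across the path there is a reaction energy of -44.1 kcal/mol between the minima at the two ends of the path, in electronic energy at B3LYP-D3(BJ)/def2-SVP in the gas phase.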